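Start with the bonds that have to be made and broken in `COc1ccc([C:8]2=[C:6](C)[C:10](=[O:2])[C:1](=[O:7])[O:5]2)cc1>>COc1ccc([C:8]([C:6](C)=[C:10]=[O:2])=[O:5])cc1.[C-:1]#[O+:7]`. Two bonds break, O5-C1 and C1-C10, and no new bond forms. What do those two breaks have in common? Both of them end at C1.

Now look at the reactant on its own, `COc1ccc([C:8]2=[C:6](C)[C:10](=[O:2])[C:1](=[O:7])[O:5]2)cc1`. You are reading a five-membered ring, and going round it you meet O5, C8, C6, C10 and C1. C8 carries the methoxyphenyl group and C6 carries a methyl group, with a double bond between those two carbons. C10 carries the carbonyl oxygen O2, and C1 carries the carbonyl oxygen O7. O5 joins C1 to C8, so C1 is the carbonyl carbon of a ring ester, with the ketone carbon C10 as its neighbour.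

What happens to C1 when both of its ring bonds are gone? It keeps O7 and nothing else, and C1-O7 rises to a triple bond. That small piece leaves as carbon monoxide, `[C-:1]#[O+:7]`.

What remains is an open chain, `COc1ccc([C:8]([C:6](C)=[C:10]=[O:2])=[O:5])cc1`. Walk along it atom by atom. O5 stays bonded to C8 alone, and O5-C8 rises to a double bond, so C8 is now a ketone carbon that bears the methoxyphenyl group. C6-C8 drops to a single bond. C10-C6 rises to a double bond, and C10 ends up as the middle carbon of a ketene unit, doubly bonded to both C6 and O2. The five-membered ring is gone, and the benzene ring of the methoxyphenyl group is the one ring left in the product.

So one molecule has to come apart into a ketene and carbon monoxide. How high is the pass between them?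

No structure was relaxed in a solvent: each number there rests on single points at the gas-phase geometries and is set against the gas phase; energies are electronic, at B3LYP-D3(BJ)/def2-SVP, the barrier counted from the minimum at the reactant end of the path; 0.5 kcal/mol or less counts as about the same. For this loss of carbon monoxide the calculation gives a barrier of 36.8 kcal/mol in the gas phase. Acetonitrile raises the barrier by 3.5 kcal/mol in the conductor-like model and raises it by 4.7 kcal/mol in SMD. Toluene raises the barrier by 1.9 kcal/mol in the conductor-like model and raises it by 3.0 kcal/mol in SMD. Of the two solvents in the conductor-like model, acetonitrile gives the higher barrier, by 1.6 kcal/mol. Charges are IAO charges. The labelled atoms are the ring atoms O5, C8, C6, C10 and C1 of the reactant as drawn and the carbonyl oxygens O2 and O7; at them O5-C1 and C1-C10 break, and the computed bond orders change in O5-C8, C1-O7, C10-C6, C6-C8 and C10-O2. Signs aside, the labelled atoms bear about as much charge at the transition state as at the reactant end of the path. Take 100 steps computed alike whose labelled atoms bear about as much charge, signs aside, at the transition state: acetonitrile in the conductor-like model lowers the barrier in 46 of them, leaves it about the same in 36 and raises it in 18; this step is among the 18 with the higher barrier; in SMD acetonitrile raises this step's barrier.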